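`O=C([C@@H]1C[C@@H:9]2[CH:5]=[CH:7][C@H:8]1[C:1](=O)[O:2]2)C(F)(F)F`

Two bonds have to break, C8-C1 and C9-O2, and no new pair of atoms has to join: `O=C([C@@H]1C[C@@H:9]2[CH:5]=[CH:7][C@H:8]1[C:1](=O)[O:2]2)C(F)(F)F>>O=[C:1]=[O:2].O=C([C@@H]1C[CH:9]=[CH:5][CH:7]=[CH:8]1)C(F)(F)F`. As drawn, from left to right, this step is a retro-Diels-Alder loss of carbon dioxide from the bicyclic adduct of a 2-pyrone and an alkene. The reactant has C8 and C9 as its bridgeheads, each carrying one hydrogen, and three two-atom bridges run between them. One bridge is the alkene, with C5 on C9 and C7 on C8. Another is the lactone link: the carbonyl carbon C1 sits on C8, and the ester oxygen O2 sits on C9. The third is a pair of saturated, unlabelled carbons, a methylene on C9 and, on C8, a ring carbon with one hydrogen that bears the trifluoroacetyl group, a ketone carbonyl joined to a trifluoromethyl group. C8, C7, C5, C9 and the two unlabelled carbons make up a six-membered carbocycle, and the lactone link ties across it from C8 to C9. Once C8-C1 and C9-O2 are gone, C1, O2 and the carbonyl oxygen on C1 make up carbon dioxide, and O2-C1 rises to a double bond. In the carbocycle, C7-C5 drops to a single bond, while C8-C7 and C5-C9 each rise to a double bond. The other product is a cyclohexadiene whose diene runs C8, C7, C5, C9 in a row. Every barrier here is an electronic energy at B3LYP-D3(BJ)/def2-SVP; a barrier is counted from the reactant at its lowest located minimum; every structure stays as optimised in the gas phase; a solvent model changes the energy alone. The barrier of this step is 31.6 kcal/mol in the gas phase, 29.6 kcal/mol in a conductor-like polarizable continuum model of acetonitrile, and the shift is -2.0 kcal/mol. Across the 400 steps counted in this class, the barrier shifts by a median of -1.8 kcal/mol, in eight of ten steps by -2.4 kcal/mol to -0.8 kcal/mol; this step, itself counted, lies within that span. Where a further step of this class comes in, to get the barrier in the conductor-like model of acetonitrile, take 1.8 kcal/mol off the one in the gas phase; the margin on that is 1.0 kcal/mol, the farthest that the span runs from its median; such a margin leaves the continuum model's own error aside; the margin of this class is larger than half of its median shift (1.0 kcal/mol against 1.8 kcal/mol): in eight of ten counted steps the barrier shifts the same way, by -2.4 kcal/mol at one end and -0.8 kcal/mol at the other. For the step at hand, 31.6 kcal/mol less 1.8 kcal/mol gives 29.8 kcal/mol, beside 29.6 kcal/mol computed in the conductor-like model of acetonitrile, so that 0.2 kcal/mol lies between the two, inside the margin; without the 1.8 kcal/mol of the rule the gap is 2.0 kcal/mol.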